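Chloro versus methyl pair, notes for later. As drawn, the chloro member runs `Cl[C:9]([CH:5]=[CH2:4])=[CH2:7].O=C1C=C(Br)C(=O)[CH:6]=[CH:8]1>>O=C1C=C(Br)C(=O)[C@@H:6]2[CH2:4][CH:5]=[C:9](Cl)[CH2:7][C@H:8]12`. The diene is `[CH2:4]=[CH:5][C:9](=[CH2:7])Cl`, with chlorine on C9, an inner diene carbon bonded to C5 and C7. Swap that chlorine for a methyl group and you have the diene `C=CC(=C)C` of the methyl member. The dienophile in both is `O=C1[CH:8]=[CH:6]C(=O)C(Br)=C1`. Its reacting carbons C6 and C8 each carry one hydrogen and no other group, and the bromine stands on the ring's other carbon-carbon double bond.

Two bonds form, C4-C6 and C7-C8. The changed group stands on no atom that gains one of them. It stands right next to C7, one end of the diene, and C5 lies between it and C4. In the drawn product `O=C1C=C(Br)C(=O)[C@@H:6]2[CH2:4][CH:5]=[C:9](Cl)[CH2:7][C@H:8]12` the new ring has six members: C4, C5, C9, C7, C8 and C6. C5-C9 rises to a double bond, while C4-C5, C9-C7 and C6-C8 each drop to a single bond.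

The forecaster reasoned that a group on this inner carbon would stay out of direct contact with the dienophile. It reasoned that the difference should come down to how each group tunes the electron density of the diene and its highest filled orbital. The forecaster expected methyl to act as a plain donor that would raise the filled orbital and strengthen its interaction with the empty orbital of the dienophile. The forecaster thought that chlorine would leave the diene less nucleophilic than the methyl diene, and that the orbital gap would be wider. The forecaster concluded that the methyl member would have the lower barrier and guessed a size for the gap between the two.

Energies are given in electronic energy at ωB97M-V/def2-TZVP//B3LYP-D3(BJ)/def2-SVP in the gas phase, unless something else is named, and a barrier is counted from the separated molecules. The blind forecast that the methyl member would have the lower barrier holds: the barrier in electronic energy above the separated molecules at ωB97M-V/def2-TZVP//B3LYP-D3(BJ)/def2-SVP in the gas phase for the chloro member, 13.0 kcal/mol, is higher than that for the methyl member, 11.7 kcal/mol. For the gap itself, the barrier in electronic energy above the separated molecules at ωB97M-V/def2-TZVP//B3LYP-D3(BJ)/def2-SVP in the gas phase of the chloro member lies 1.3 kcal/mol above that of the methyl member. On its size, the blind forecast of 1.5 kcal/mol for the gap by which the methyl member would lie below the other, both barriers taken in electronic energy above the separated molecules at ωB97M-V/def2-TZVP//B3LYP-D3(BJ)/def2-SVP in the gas phase, came out 0.2 kcal/mol too large, which counts as a hit.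

On to the two transition states, both endo, with the reacting atoms in a ring of six atoms. The group stands on C9, beside C7. The bond to ask about is C7-C8, then C4-C6, and then the charges on their end atoms. The charges are IAO charges and the bond orders are of Wiberg's kind, in the IAO basis, at B3LYP-D3(BJ)/def2-SVP. On the two forming bonds and their end atoms, the two members are about the same in the share of its change in bond order that C4-C6 has made, the share of its change in bond order that C7-C8 has made, the charge on C4, the charge on C7, the charge on C6 and the charge on C8, all at the transition state. Looking at how evenly the bonds change, C7-C8 and C4-C6 are about equally far along at the transition state of the methyl member. The transition state is early in both members.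

As for where the step ends, the reaction energy in electronic energy between the separate, relaxed molecules of the two sides at ωB97M-V/def2-TZVP//B3LYP-D3(BJ)/def2-SVP in the gas phase for the methyl member, -46.0 kcal/mol, and that for the chloro member, -45.9 kcal/mol, are about the same. Last comes the geometry's own level, where the barrier in electronic energy above the separated molecules at B3LYP-D3(BJ)/def2-SVP in the gas phase for the chloro member, 5.8 kcal/mol, is higher than that for the methyl member, 4.6 kcal/mol.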